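`FC(F)[C:1]#[N+:8][S-:9].FC(F)(F)/[N:6]=[CH:3]/c1ccccc1`

Does S9 of the dipole end up bonded to the imine carbon or to the imine nitrogen?

Start from the drawings. The dipole is `FC(F)[C:1]#[N+:8][S-:9]`: a three-atom chain C1, N8, S9, with a difluoromethyl group on C1, a formal plus on N8 and a formal minus on S9. C1-N8 is drawn as a triple bond. The imine is `FC(F)(F)/[N:6]=[CH:3]/c1ccccc1`: N6 carries the trifluoromethyl group, C3 carries the phenyl ring and one hydrogen, and N6-C3 is drawn as a double bond. The chain has two ends, C1 and S9, and the imine offers two atoms, C3 and N6. That leaves two ways to pair them, and either way a five-membered ring closes.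

On the carbon to dipole sulfur path the pairing is this: `FC(F)[C:1]#[N+:8][S-:9].FC(F)(F)/[N:6]=[CH:3]/c1ccccc1>>FC(F)[C:1]1=[N:8][S:9][C@@H:3](c2ccccc2)[N:6]1C(F)(F)F`. C1-N6 forms, S9-C3 forms, and the product `FC(F)[C:1]1=[N:8][S:9][C@@H:3](c2ccccc2)[N:6]1C(F)(F)F` has S9 between N8 and C3, with N6 joined to both C1 and C3.

The carbon to dipole carbon path: this way round is one of two ways in which these two partners could add; calculation alone does not settle which way such partners take in an experiment.

Its reaction, as drawn: `FC(F)[C:1]#[N+:8][S-:9].FC(F)(F)/[N:6]=[CH:3]/c1ccccc1>>FC(F)[C:1]1=[N:8][S:9][N:6](C(F)(F)F)[C@@H:3]1c1ccccc1`. Here C1-C3 forms, S9-N6 forms, and the product `FC(F)[C:1]1=[N:8][S:9][N:6](C(F)(F)F)[C@@H:3]1c1ccccc1` has S9 between N8 and N6, with C3 joined to C1 and still carrying the phenyl ring. So the contrast in what gets made is plain: one carbon-nitrogen and one sulfur-carbon bond on one path, one carbon-carbon and one sulfur-nitrogen bond on the other.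

The two drawings share the rest. C1-N8 is drawn double in either product, and N6-C3 drops to a single bond. The difluoromethyl group stays on C1, the trifluoromethyl group stays on N6, and the phenyl ring stays on C3. Either product as drawn has its stereocentre at C3.

Three things are open. How far have the new bonds come at each transition state? How high is each barrier above the separated molecules? And which of the two paths comes out favoured?

Bookkeeping for the bonds: the bond orders are of Wiberg's kind, in the IAO basis, at B3LYP-D3(BJ)/def2-SVP.

Take the carbon to dipole sulfur path. Its saddle point shows 2.03 Å for C1-N6 and 2.79 Å for S9-C3 at the transition state of the carbon to dipole sulfur path. C1-N6 has covered 32% of the way to its product bond order, and S9-C3 has covered 25% of the way to its product bond order.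

Same questions for the carbon to dipole carbon path, where the new bonds join different atoms. The optimised saddle point there has 2.05 Å for C1-C3 and 2.56 Å for S9-N6 at the transition state of the carbon to dipole carbon path. C1-C3 has covered 40% of the way to its product bond order, and S9-N6 has covered 29% of the way to its product bond order.

Where do these two saddle points sit along their paths? The transition state is early in both paths.

Now the energies, with the convention written down once: unless something else is named, an energy here is an electronic energy at ωB97M-V/def2-TZVP on geometries from B3LYP-D3(BJ)/def2-SVP in the gas phase, and a barrier is counted from the separated molecules.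

What do the two barriers come to? In the calculation, from the carbon to dipole carbon path to the carbon to dipole sulfur path the barrier in electronic energy above the separated molecules at ωB97M-V/def2-TZVP//B3LYP-D3(BJ)/def2-SVP in the gas phase goes down by 7.1 kcal/mol, from 9.2 kcal/mol to 2.1 kcal/mol.

Back to the fork: the carbon to dipole sulfur path is favoured over the carbon to dipole carbon path, of the paths computed.

And the two rings at the far end of each path: how do they compare in energy? The reaction energy in electronic energy between the separate, relaxed molecules of the two sides at ωB97M-V/def2-TZVP//B3LYP-D3(BJ)/def2-SVP in the gas phase on the carbon to dipole carbon path, -40.6 kcal/mol, is higher than that on the carbon to dipole sulfur path, -45.8 kcal/mol.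

One thing to check when I reread this: how much does the gap between the barriers hang on the level used? The barrier in electronic energy above the separated molecules at B3LYP-D3(BJ)/def2-SVP in the gas phase on the carbon to dipole sulfur path, -3.7 kcal/mol, is lower than that on the carbon to dipole carbon path, 4.3 kcal/mol.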